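Exam question: for the step `COC(=O)[C:7]1=[C:6](c2cccc(Cl)c2)[N:5](C)[C:9](=[O:1])[C:4]1=[O:10]>>COC(=O)[C:7](/[C:6](c1cccc(Cl)c1)=[N:5]/C)=[C:4]=[O:10].[C-:9]#[O+:1]`, how high is the barrier, how long are the two breaking bonds at the transition state, and where on the path does the saddle point stand?

The forecaster pictured a ring that would unfold into an open conjugated chain as a carbon monoxide unit was squeezed out. The reactant is a five-membered ring that holds two neighbouring carbonyl groups and a ring nitrogen with a methyl group. C9 bears O1 and is bonded to both N5 and C4. C4 bears O10 and is bonded to C7, which carries the ester group. C6 carries the chlorophenyl group and is bonded to N5. N5-C9 and C9-C4 break, and C9 leaves with O1 as carbon monoxide. N5-C6 rises to a double bond, C4-C7 rises to a double bond, C9-O1 rises to a triple bond, and C7-C6 drops to a single bond.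

The forecaster judged N5-C9 to be a strong amide bond, and it reasoned that cleaving that bond would be costly. That cost should set the height of the barrier. The forecaster reasoned that a bond between two carbonyl carbons would be the weaker one, and it expected C9-C4 to stretch farther at the transition state. The forecaster thought the lone pair on N5 would still donate partly into the departing carbonyl, so N5-C9 should stretch less. The forecaster pictured one bond largely broken and the other partly broken at the saddle point. It concluded that the transition state should be central.

Now to the calculation. The step drawn here, read from left to right, is a loss of carbon monoxide from a pyrrole-2,3-dione to an imidoylketene. The path has a single stage. The starting geometry has N5-C9 at 1.40 Å at the reactant end of the path and C9-C4 at 1.56 Å. The saddle point carries a single imaginary frequency of 207i cm-1. N5-C9 makes up 39% of the stretching of the two breaking bonds in the imaginary mode, and C9-C4 makes up 61% of the stretching of the two breaking bonds in the imaginary mode.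

The optimised saddle point has N5-C9 at 2.10 Å at the transition state. The forecast of 1.75 Å for N5-C9 was 0.35 Å too short. The same structure has C9-C4 at 2.27 Å. The forecast of 2.05 Å for C9-C4 was 0.22 Å too short.

The next question is where this structure stands on the path. For that, by bond order is meant the Wiberg bond order in the IAO basis, by charge the IAO charge, at B3LYP-D3(BJ)/def2-SVP. The two breaking bonds stand at an N5-C9 bond order of 0.30 at the transition state and a C9-C4 bond order of 0.24. In the chain that remains, the saddle point has an N5-C6 bond order of 1.72, a C4-C7 bond order of 1.42 and a C7-C6 bond order of 1.08. The departing unit shows a C9-O1 bond order of 2.34. C9 carries a charge of 0.38 e on C9 at the reactant end of the path and a charge of 0.18 e on C9 at the transition state. C4 carries a charge of 0.31 e on C4 at the reactant end of the path and a charge of 0.46 e on C4 at the transition state. On average the two breaking bonds stand at 73% of their change in bond order. The blind forecast that the transition state would be central does not hold: the saddle point is late.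

What remains is the height of the climb. Barriers are counted from the reactant at its lowest located minimum; unless something else is named they are given in electronic energy, in the gas phase, at ωB97M-V/def2-TZVP//B3LYP-D3(BJ)/def2-SVP. Between the two sides of the step the calculation has a reaction energy in electronic energy between the separate, relaxed molecules of the two sides at ωB97M-V/def2-TZVP//B3LYP-D3(BJ)/def2-SVP in the gas phase that comes to 28.6 kcal/mol. For the barrier itself, the barrier in electronic energy above the reactant at its lowest located minimum in the gas phase, always with the saddle point and the minima on both sides as optimised at B3LYP-D3(BJ)/def2-SVP, comes to 45.4 kcal/mol at B3LYP-D3(BJ)/def2-SVP, 42.4 kcal/mol at M06-2X/def2-TZVP, 53.0 kcal/mol at PBE0-D3(BJ)/def2-SVP, 51.6 kcal/mol at ωB97X-D/def2-SVP and 42.4 kcal/mol at ωB97M-V/def2-TZVP. The blind forecast of 34.0 kcal/mol for the barrier in electronic energy above the reactant at its lowest located minimum at ωB97M-V/def2-TZVP//B3LYP-D3(BJ)/def2-SVP in the gas phase was 8.4 kcal/mol too low.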